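Let us put `[H]/N=[C:1](\N)[CH2:3][O:4][C:6](C)=O` on the board and read what is drawn. C1 is the amidine carbon, with an imine nitrogen and an amino group on it. Its third neighbour is the methylene carbon C3, which carries O4. O4 is the single-bonded oxygen of an acetate, so C6 is a carbonyl carbon with a methyl group and a carbonyl oxygen of its own. The products are `[O:4]=[CH2:3]` and `[H]/N=[C:1](\N)[C:6](C)=O`. Between the two drawings, C6-C1 forms, C3-C1 breaks and C6-O4 breaks. C3-O4 rises to a double bond. The reacting atoms C1, C3, O4 and C6 form a ring of four atoms at the transition state.

What would one say with the structures alone? The forecaster reasoned that a four-centre ring gives poor orbital overlap and that two strong sigma bonds must be given up. It reasoned that the empty pi orbital of the acyl carbon could accept electron density from C1, so the barrier should stay below that of an alkyl migration. The forecaster expected the acyl group to leave O4 before it binds firmly to C1. It argued that O4 could become a carbonyl oxygen and that the acetyl fragment could take on acylium-like character. The forecaster pictured C6-O4 as strongly stretched, and it pictured C6-C1 as still not a single bond. It judged that a carbon-oxygen bond should have given up the greater share of its bond order at like distances, so C6-O4 should be further along than C6-C1.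

The RGD1 data set reports no path followed from this saddle point at a DFT level; it assigned the saddle point to this reaction with a trained classifier. The saddle point and the energies are the set's: electronic energies at B3LYP-D3/TZVP in the gas phase, each side as the set optimised it, each molecule on its own. Ours, at B3LYP-D3(BJ)/def2-SVP on the set's geometries, are the bond orders (Wiberg, IAO basis) and the IAO charges.

Now the ring itself. The optimised saddle point shows 2.01 Å for C6-C1 and 2.05 Å for C3-C1 and 1.79 Å for C6-O4 at the transition state. On the new carbon-carbon contact, the forecast of 1.95 Å for C6-C1 came out 0.06 Å too short, which counts as a hit. For the ester bond, the forecast of 2.00 Å for C6-O4 came out 0.21 Å too long. How far has each bond come? In bond order, C6-C1 has made 41% of its change in bond order, C3-C1 has made 61% of its change in bond order, and C6-O4 has made 60% of its change in bond order. Comparing the two bonds at C1: at the transition state, C6-C1 is less advanced than C3-C1. The blind forecast that C6-O4 would be further along than C6-C1 at the transition state has the numbers leaning in its favour: they put C6-O4 ahead, though not by enough on every measure for a firm call. As to where the whole picture stands, the saddle point is central.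

Only now do we ask how high this is. The calculation finds a barrier above the reactant that comes to 85.5 kcal/mol. The blind forecast of 88.0 kcal/mol for the barrier came out 2.5 kcal/mol too high. The two sides differ by a 28.3 kcal/mol reaction energy. The way back has a reverse barrier of 57.2 kcal/mol above the separate products.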